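`CN(C)C(=O)c1cccc(-[n:2]2[n:8][n:6][c:7](C)[n:9]2)c1`

A benzene ring sits on N2 of the five-membered ring and a methyl group on C7, and the benzene ring carries a dimethylamide group in the meta position to N2: `CN(C)C(=O)c1cccc(-[n:2]2[n:8][n:6][c:7](C)[n:9]2)c1>>CN(C)C(=O)c1cccc([N-:2][N+:9]#[C:7]C)c1.[N:6]#[N:8]`. The step drawn here, read from left to right, is a loss of dinitrogen from a 2-substituted tetrazole to a nitrile imine. The reactant, `C[c:7]1[n:6][n:8][n:2](-c2cccc(C(=O)N(C)C)c2)[n:9]1`, has four nitrogens and one carbon in that ring, joined in the sequence N2, N8, N6, C7, N9, with N9 closing the ring onto N2. N2 and C7 each have two ring nitrogens as neighbours; N6, N8 and N9 carry no substituent and no hydrogen. Two ring bonds are gone on the product side, C7-N6 and N2-N8, and no bond joins two atoms that were unbonded in the reactant. Cutting these two bonds divides the five ring atoms into a pair, N6 and N8, and a chain of three, C7, N9 and N2. The pair is the dinitrogen molecule `[N:6]#[N:8]`, in which N8-N6 is drawn as a triple bond. The chain is the backbone of the nitrile imine `C[C:7]#[N+:9][N-:2]c1cccc(C(=O)N(C)C)c1`, a molecule whose C7-N9 bond is drawn as a triple bond. N9 bears a positive formal charge there and N2 a negative one, whereas the reactant is drawn with no formal charges. N2, the terminal nitrogen of the chain, has the benzene ring as its one neighbour beside N9. Each reaction energy is taken between the separate, relaxed molecules of the two sides; electronic energies in the gas phase are used throughout; both levels are run on one set of geometries, from B3LYP-D3(BJ)/def2-SVP. This step's reaction energy is 21.4 kcal/mol at B3LYP-D3(BJ)/def2-SVP and 14.9 kcal/mol at B3LYP-D3(BJ)/def2-TZVP, a shift of -6.5 kcal/mol. Among the 274 steps counted for this class, the shift has a median of -7.1 kcal/mol, eight of ten from -7.6 kcal/mol to -6.4 kcal/mol; this step, one of those counted, lies inside that span. As to a further step of the class, the class's rule gives its reaction energy at B3LYP-D3(BJ)/def2-TZVP as the one at B3LYP-D3(BJ)/def2-SVP less 7.1 kcal/mol, give or take 0.7 kcal/mol, as far as that span reaches from the median; that margin is on the change of level alone. Applied to this step, the rule turns 21.4 kcal/mol into 14.3 kcal/mol (less 7.1 kcal/mol), where B3LYP-D3(BJ)/def2-TZVP gives 14.9 kcal/mol, a gap of 0.6 kcal/mol, inside the margin.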